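The isopropyl member: `C/[N+:3]([CH2-:7])=[CH:4]\C.CC(C)[C:5]#[C:1]C>>CC(C)[C:5]1=[C:1](C)[CH2:7][N:3](C)[C@H:4]1C`. The 2-furyl member: `C/[N+:3]([CH2-:7])=[CH:4]\C.C[C:1]#[C:5]c1ccco1>>C[N:3]1[CH2:7][C:1](C)=[C:5](c2ccco2)[C@H:4]1C`. The two reactions shown share their class: either one, taken from left to right as drawn, is a 1,3-dipolar cycloaddition of an azomethine ylide to an alkyne.

The isopropyl member and the 2-furyl member share one molecule on the left-hand side, the azomethine ylide `[CH2-:7]/[N+:3](C)=[CH:4]/C`. In it, N3 carries a positive formal charge, a methyl group and a double bond to C4, which bears a further methyl group. The methylene end C7, bonded to N3, carries a negative formal charge. Beside the ylide stands an alkyne with a methyl group on C1 and a triple bond C5-C1: `C[C:1]#[C:5]C(C)C` in the isopropyl member, `C[C:1]#[C:5]c1ccco1` in the 2-furyl member. The right-hand side is one molecule, `C[C:1]1=[C:5](C(C)C)[C@H:4](C)[N:3](C)[CH2:7]1` and `C[C:1]1=[C:5](c2ccco2)[C@@H:4](C)[N:3](C)[CH2:7]1` respectively, with a five-membered ring of N3, C7, C1, C5 and C4. In both reactions, two bonds form, C4-C5 and C7-C1. C4-N3 drops to a single bond, C5-C1 drops to a double bond, and the formal charges on N3 and C7 are gone. The changed group stands on C5, an atom whose bonds change, on both sides. The isopropyl group is attached by its central carbon; the 2-furyl group is attached by the ring carbon next to its oxygen. On the right-hand side, this group is on the ring atom between C4 and C1.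

One definition serves both members: right-hand side less left-hand side, taken between the separate, relaxed molecules of the two sides; neither the level nor the medium changes: each number is a reaction energy at B3LYP-D3(BJ)/def2-SVP in the gas phase; the four numbers rest on the structures optimised at B3LYP-D3(BJ)/def2-SVP, on which the harmonic frequencies are computed at the same level; lower means further towards the negative; at 1.0 kcal/mol or less apart, two reaction energies are too close to call; the zero-point-corrected energy of a molecule is its electronic energy together with what its harmonic vibrations hold at absolute zero. The reaction energies in electronic energy are -84.4 kcal/mol (the isopropyl member) and -88.5 kcal/mol (the 2-furyl member); the difference comes to 4.1 kcal/mol, and the lower value belongs to the 2-furyl member. In the zero-point-corrected energy the reaction energy of the isopropyl member is -78.9 kcal/mol and that of the 2-furyl member -83.1 kcal/mol; the 2-furyl member's reaction energy is the lower of the two, by 4.2 kcal/mol. Run the 2-furyl member's reaction forwards and the isopropyl member's backwards, on paper: the energy of that exchange is the 2-furyl member's reaction energy less the isopropyl member's. Between electronic energy and the zero-point-corrected energy the shifts in reaction energy are +5.5 kcal/mol for the isopropyl member, +5.4 kcal/mol for the 2-furyl member; the difference reads -4.1 kcal/mol in electronic energy and -4.2 kcal/mol in the zero-point-corrected energy and so changes by 0.1 kcal/mol. Within the class (876 counted pairs from 582 reactions), one reaction energy shifts by 4.7 kcal/mol and a pair's difference by 0.3 kcal/mol (median sizes); in eight pairs out of ten the difference changes by 0.7 kcal/mol at most; a lower member is named in electronic energy in 763 pairs; in the zero-point-corrected energy that member stays lower in 748, gives way in none, and the call is too close in 15; this pair is one of the pairs counted for the class. For a pair of the class that was not counted, the difference in electronic energy serves as the estimate in the zero-point-corrected energy, to within 0.7 kcal/mol eight times out of ten; the lower member stays the lower in 748 of 763 pairs that can be ranked; for a single reaction energy the median shift is 4.7 kcal/mol: at least twice a difference's 0.3 kcal/mol; the counts compare one setting with the other and give no verdict on the harmonic treatment. Held against that rule, this pair's difference changes by 0.1 kcal/mol, within the rule's 0.7 kcal/mol; the 2-furyl member stays the lower member, in electronic energy and in the zero-point-corrected energy.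

How often such an estimate holds was counted on some computed cases of the class; for further cases it may hold less often.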